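At the reactant end of the path two species lie side by side: the bromide ion `[Br-:2]` and the bromomethyl methyl ether `CO[CH2:5][Br:3]`. In the ether, the methylene carbon C5 carries two hydrogens, the methoxy oxygen and the bromine Br3. The ion Br2 is bonded to nothing.

The products are `CO[CH2:5][Br:2]` and `[Br-:3]`. Reading one side against the other, the carbon skeleton and the oxygen stay as they are, and two bonds at C5 are involved. Br2-C5 forms. C5-Br3 breaks. The molecule that comes out has the same constitution as the one that went in; the two bromine atoms have exchanged their roles, and the negative charge ends on Br3.

That leaves several things open. Where do the two bromine atoms stand at the start of the stretch in which the bonds change? Do the two bonds at C5 change side by side, or does one of them go before the other? How high is the top of the path, and where along the stretch does it come?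

Two conventions are needed for what comes next. On the bonds, by bond order is meant the Wiberg bond order in the IAO basis, by charge the IAO charge. On the energies, what follows is electronic energy at B3LYP-D3(BJ)/ma-def2-SVP (with p functions on hydrogen) in a conductor-like polarizable continuum model of acetonitrile wherever nothing else is named, with each barrier counted from the complex of the two partners; the geometries were optimised in that medium too.

The place to look at the start is C5 and its two bromine neighbours, one bonded and one at a distance. In the calculation, at 1% of the stretch of the path in which the bonds change the electronic energy at B3LYP-D3(BJ)/ma-def2-SVP (with p functions on hydrogen) in a conductor-like polarizable continuum model of acetonitrile is 1.9 kcal/mol above the complex of the two partners, with Br2-C5 at 3.34 Å (bond order 0.03), C5-Br3 at 2.17 Å (0.75).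

The next question is which of the two bonds moves ahead of the other as the path goes on. The answer from the computed bond orders is that along the path Br2-C5 lags behind C5-Br3. How far apart are they? C5-Br3 reaches half of its change at 33% of the stretch of the path in which the bonds change, whereas Br2-C5 reaches half of its change at 67% of that stretch.

Now to the location of the top. Between those two marks, the transition state comes at 50% of that stretch. What do the two distances from C5 look like there? For the saddle point the optimised geometry shows that at 50% of the stretch of the path in which the bonds change the electronic energy at B3LYP-D3(BJ)/ma-def2-SVP (with p functions on hydrogen) in a conductor-like polarizable continuum model of acetonitrile is 6.0 kcal/mol above the complex of the two partners, with Br2-C5 at 2.79 Å (bond order 0.24), C5-Br3 at 2.79 Å (0.25).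

Beyond the top, the thing to watch is again the pair of bromine atoms around C5, now on the product side. Which of them is held by the carbon, and which is leaving as the ion? On that side, at 76% of that stretch the energy is 4.6 kcal/mol, with Br2-C5 at 2.46 Å (bond order 0.51), C5-Br3 at 3.11 Å (0.08).

What remains is the height of the climb itself. The path's own level yields a barrier of 6.0 kcal/mol in electronic energy above the complex of the two partners at B3LYP-D3(BJ)/ma-def2-SVP (with p functions on hydrogen) in a conductor-like polarizable continuum model of acetonitrile. On the same geometries, a second functional with a different basis set returns a barrier of 8.6 kcal/mol in electronic energy above the complex of the two partners at ωB97M-V/def2-TZVP//B3LYP-D3(BJ)/ma-def2-SVP (with p functions on hydrogen) in a conductor-like polarizable continuum model of acetonitrile.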